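Start at the reactant end of the path, with the drawing alone, and check it atom by atom: `COC(=O)[C:4]#[N+:9][N-:6]C.Fc1cccc([CH:8]=[O:3])c1>>COC(=O)[C:4]1=[N:9][N:6](C)[C@@H:8](c2cccc(F)c2)[O:3]1`. In the left-hand molecule, C4 carries the ester group and stands in a triple bond to N9, which bears the formal positive charge. N9 is joined to N6, and N6 bears the formal negative charge and a methyl group. In the second molecule, C8 is the carbon of the aldehyde group: it holds one hydrogen, a benzene ring with a fluorine atom, and a double bond to O3.

As drawn, from left to right, this step is a 1,3-dipolar cycloaddition of a nitrile imine to a carbonyl group.

Read the right-hand side with the same suspicion. Two new bonds stand there, C4-O3 and N6-C8. Each joins atoms that sit in separate molecules on the left. They close a ring of five atoms, which runs C4, N9, N6, C8, O3 and back to C4. Inside that ring, C4-N9 is drawn as a double bond, and O3-C8 drops to a single bond. N6 now has three neighbours, N9, C8 and its methyl group, and the formal charges of the left-hand side are gone. C8 has become a stereocentre, with hydrogen, the ring with the fluorine atom, O3 and N6 around it.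

A drawing names the bonds that change. Distances and energies have to come from the calculation, and they need two conventions. Charges are IAO charges and bond orders are Wiberg bond orders in the IAO basis. What follows is electronic energy at B3LYP-D3(BJ)/def2-SVP in the gas phase, with each barrier counted from the complex of the two partners, wherever nothing else is named.

What separates C4 from O3, and N6 from C8, at a point on the climb? At 26% of the stretch of the path in which the bonds change, the electronic energy at B3LYP-D3(BJ)/def2-SVP in the gas phase is 11.4 kcal/mol above the complex of the two partners, with C4-O3 at 2.22 Å (bond order 0.13), N6-C8 at 2.37 Å (0.15).

Where does the transition state lie? 41% of the stretch of the path in which the bonds change lies before the transition state. How high does it stand? The calculation gives a barrier of 13.0 kcal/mol above the complex of the two partners, in electronic energy at B3LYP-D3(BJ)/def2-SVP in the gas phase, and beside it stands a barrier of 14.0 kcal/mol above the complex of the two partners, in electronic energy at ωB97M-V/def2-TZVP//B3LYP-D3(BJ)/def2-SVP in the gas phase.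

How far have the two forming bonds come by then? Early or late is judged here by the bond orders: on average the two forming bonds have come 27% of their way at the transition state (early under 40%, late over 60%), which makes it early; the place on the way, in per cent of the stretch, is a second measure. Along the path the bonds change in one stage.

Now C4-O3 and N6-C8 again: what do they measure beyond the barrier? At 97% of the stretch of the path in which the bonds change, the electronic energy at B3LYP-D3(BJ)/def2-SVP in the gas phase is 22.5 kcal/mol below the complex of the two partners, with C4-O3 at 1.41 Å (bond order 0.96), N6-C8 at 1.62 Å (0.86). The path goes on beyond the point at 97% of that stretch: the energy there is still 13.6 kcal/mol above the minimum at the product end of the path. The step has a reaction energy that comes to -36.1 kcal/mol between the minima at the two ends of the path, in electronic energy at B3LYP-D3(BJ)/def2-SVP in the gas phase. With the geometries unchanged, a better level, ωB97M-V/def2-TZVP, gives this step a reaction energy of -45.3 kcal/mol.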